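Let us start with what you can read off the drawing. The first partner is `C[C:1](C)=[N+:8]([O-])[O-]`. Its C1 carries two methyl groups and is double-bonded to N8, and N8 bears two oxygens, each drawn with a negative charge, while N8 itself is drawn with a positive one. The second partner is `FC(F)C[CH:7]=[O:4]`. Its C7 is an aldehyde carbon: it is double-bonded to O4, carries one hydrogen, and is joined to a methylene group whose next carbon bears two fluorines. Here is the whole step: `C[C:1](C)=[N+:8]([O-])[O-].FC(F)C[CH:7]=[O:4]>>C[C:1](C)([N+:8](=O)[O-])[C@H:7](CC(F)F)[O-:4]`. The step drawn here, read from left to right, is an addition of a nitronate to an aldehyde, the carbon-carbon step of the Henry reaction.

Which bonds must change? C1-C7 forms. C1-N8 drops to a single bond, C7-O4 drops to a single bond, and the bond from N8 to one of its oxygens rises to a double bond. Now count the neighbours on the right-hand side: C1 has two methyl carbons, N8 and C7, while C7 has O4, the methylene carbon, C1 and its hydrogen. What about the formal charges? You find one net negative charge on each side. On the right it is drawn on O4, and N8 with its two oxygens carries no net formal charge.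

Before we walk the path, you need two conventions. Unless the sentence names something else, read every energy as electronic energy at B3LYP-D3(BJ)/ma-def2-SVP (with p functions on hydrogen) in a conductor-like polarizable continuum model of dimethyl sulfoxide and every barrier as measured from the complex of the two partners; the geometries were optimised in that medium too. By bond order is meant the Wiberg bond order in the IAO basis, by charge the IAO charge. The path runs in one stage.

Take C1-C7 as the bond to watch. 49% into the stretch of the path in which the bonds change, the electronic energy at B3LYP-D3(BJ)/ma-def2-SVP (with p functions on hydrogen) in a conductor-like polarizable continuum model of dimethyl sulfoxide stands at 4.6 kcal/mol above the complex of the two partners; C1-C7 is 2.26 Å long (bond order 0.24). How far along does C1-C7 reach the midpoint of its change? C1-C7 has made half of its change by 68% of the stretch of the path in which the bonds change. Where does the transition state lie? 74% of that stretch lies before the transition state. How high does it stand? The calculation puts the climb at a 6.4 kcal/mol barrier in electronic energy above the complex of the two partners at B3LYP-D3(BJ)/ma-def2-SVP (with p functions on hydrogen) in a conductor-like polarizable continuum model of dimethyl sulfoxide. Right beside it stands a 7.2 kcal/mol barrier in electronic energy above the complex of the two partners at ωB97M-V/def2-TZVP//B3LYP-D3(BJ)/ma-def2-SVP (with p functions on hydrogen) in a conductor-like polarizable continuum model of dimethyl sulfoxide. And how far has the forming bond come at that saddle point? At the transition state the forming bond stands at 59% of its change in bond order; under 40% counts as early and over 60% as late, so it is central; the per cent of the stretch measures something else, the place on the way.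

Now cross the saddle point and look at C1-C7 once more. 97% into the stretch of the path in which the bonds change, the electronic energy at B3LYP-D3(BJ)/ma-def2-SVP (with p functions on hydrogen) in a conductor-like polarizable continuum model of dimethyl sulfoxide stands at 4.4 kcal/mol above the complex of the two partners; C1-C7 is 1.72 Å long (bond order 0.75). The step as a whole has a reaction energy that comes to 3.9 kcal/mol in electronic energy between the minima at the two ends of the path at B3LYP-D3(BJ)/ma-def2-SVP (with p functions on hydrogen) in a conductor-like polarizable continuum model of dimethyl sulfoxide.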